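Read this reaction with me, starting from the structures alone: `C[C:8]([CH3:2])=[CH:3][N-:10][N+:6]#[C:5]c1ccoc1>>C[C:8](=[CH2:2])/[CH:3]=[N:10]\[N:6]=[CH:5]\c1ccoc1`. What sits on the reacting atoms? C5 carries the furan ring and is triply bonded to N6, which bears the positive charge. N10, joined to N6, bears the negative charge and links the dipole to C3. C3 is doubly bonded to C8, and C8 carries two methyl groups. One of those methyl carbons is C2, and it holds H2.

Which bonds must change to reach the product? H2-C5 forms and H2-C2 breaks. C2-C8 rises to a double bond, and so does C3-N10. C8-C3 drops to a single bond, and N6-C5 drops to a double bond. The formal charges are gone from the drawing of the product.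

The step drawn here, read from left to right, is a [1,6] shift of hydrogen from a methyl group, cis to the dipole on the far carbon of the vinyl group, to the nitrile carbon of an N-vinyl nitrile imine, giving an azine. This shift is one of two rival steps of this nitrile imine, and this calculation does not show it to beat the other, ring closure to a 4H-pyrazole.

Now, what is open? How high is the barrier to this shift, and how far does that number differ from level to level? You should know where the structures come from. The saddle point and the minima on both sides were optimised at B3LYP-D3(BJ)/def2-SVP, and every other level you meet here is a single point on those geometries. Before any energy, fix the convention: the setting, unless another is named: electronic energy, B3LYP-D3(BJ)/def2-SVP, the gas phase, with a barrier measured from the reactant at its lowest located minimum.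

Let us take the shifts before the barriers. Begin with a change of functional on the same basis set. Going from B3LYP-D3(BJ)/def2-SVP to PBE0-D3(BJ)/def2-SVP//B3LYP-D3(BJ)/def2-SVP, in electronic energy in the gas phase, moves the barrier, counted from the reactant at its lowest located minimum, by 0.9 kcal/mol: the two values count as about the same. Now try a second functional, still on that basis set. Going from B3LYP-D3(BJ)/def2-SVP to ωB97X-D/def2-SVP//B3LYP-D3(BJ)/def2-SVP, in electronic energy in the gas phase, moves the barrier, counted from the reactant at its lowest located minimum, by 0.6 kcal/mol: the two values count as about the same. Then keep this second functional and change the basis set. Going from B3LYP-D3(BJ)/def2-SVP to ωB97X-D/6-311+G(d,p)//B3LYP-D3(BJ)/def2-SVP, in electronic energy in the gas phase, moves the barrier, counted from the reactant at its lowest located minimum, by 0.4 kcal/mol: the two values count as about the same.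

So how high is the barrier itself? The geometry's own level gives a 25.5 kcal/mol barrier at B3LYP-D3(BJ)/def2-SVP in the gas phase, in electronic energy, above the reactant at its lowest located minimum. The opening single point carries a 24.6 kcal/mol barrier at PBE0-D3(BJ)/def2-SVP//B3LYP-D3(BJ)/def2-SVP in the gas phase, in electronic energy, above the reactant at its lowest located minimum. The second one carries a 26.1 kcal/mol barrier at ωB97X-D/def2-SVP//B3LYP-D3(BJ)/def2-SVP in the gas phase, in electronic energy, above the reactant at its lowest located minimum. The third one carries a 25.9 kcal/mol barrier at ωB97X-D/6-311+G(d,p)//B3LYP-D3(BJ)/def2-SVP in the gas phase, in electronic energy, above the reactant at its lowest located minimum.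

And what about the product end of the path? Take the levels in the same order. You start from a -19.2 kcal/mol reaction energy at B3LYP-D3(BJ)/def2-SVP in the gas phase, in electronic energy, between the reactant and the product, each at its lowest located minimum. Beside it stands a -18.1 kcal/mol reaction energy at PBE0-D3(BJ)/def2-SVP//B3LYP-D3(BJ)/def2-SVP in the gas phase, in electronic energy, between the reactant and the product, each at its lowest located minimum. The second single point has a -21.5 kcal/mol reaction energy at ωB97X-D/def2-SVP//B3LYP-D3(BJ)/def2-SVP in the gas phase, in electronic energy, between the reactant and the product, each at its lowest located minimum. The third has a -23.8 kcal/mol reaction energy at ωB97X-D/6-311+G(d,p)//B3LYP-D3(BJ)/def2-SVP in the gas phase, in electronic energy, between the reactant and the product, each at its lowest located minimum.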